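`COC(=O)[N-:4]/[N+:6](C)=[N:9]/C.N#CC[CH:5]=[CH2:1]>>COC(=O)[N:4]1[N:6](C)[N:9](C)[C@@H:5](CC#N)[CH2:1]1`

`COC(=O)[N-:4]/[N+:6](C)=[N:9]/C.COC(=O)[CH:5]=[CH2:1]>>COC(=O)[N:4]1[N:6](C)[N:9](C)[C@H:5](C(=O)OC)[CH2:1]1`

Read from left to right, both reactions drawn here are of one class: each is a 1,3-dipolar cycloaddition of an azimine to an alkene.

The azimine is the same in the cyanomethyl member and in the methoxycarbonyl member: a chain of three nitrogen atoms, N4, N6 and N9. N4 carries the formal negative charge and a methoxycarbonyl group of its own, which stays untouched in both reactions. N6 carries the formal positive charge and a methyl group, and N9, joined to N6 by a double bond, carries a methyl group as well. The partner in each case is a terminal alkene with the double bond C5-C1, in which C1 is a methylene end and C5 bears one hydrogen and one substituent. Two bonds form in each reaction: N9-C5 and N4-C1. N9-N6 drops to a single bond, and C5-C1 drops to a single bond. The one group that is changed sits on C5, an atom that gains a bond. In the cyanomethyl member it is a cyanomethyl group, attached through its methylene carbon, which bears the cyano group. In the methoxycarbonyl member it is a methoxycarbonyl group, attached through its carbonyl carbon. Each product is a neutral saturated five-membered ring of N4, N6, N9, C5 and C1. In this ring the changed group stands on the stereocentre C5, next to N9, and the methylene C1 links C5 to N4.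

Electronic energy and the gas phase apply to every barrier here; a gap is called only where it is larger than 1.0 kcal/mol; the two barriers have the same kind of zero: the separated molecules; both levels use one set of geometries, optimised at B3LYP-D3(BJ)/def2-SVP.

The barriers at M06-2X/def2-TZVP are 7.2 kcal/mol for the cyanomethyl member and 5.5 kcal/mol for the methoxycarbonyl member, a gap of 1.7 kcal/mol with the methoxycarbonyl member as the lower.

At ωB97M-V/def2-TZVP, the cyanomethyl member has a barrier of 7.2 kcal/mol and the methoxycarbonyl member one of 5.0 kcal/mol; between the two lies a gap of 2.2 kcal/mol, the methoxycarbonyl member being the lower.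

Going from M06-2X/def2-TZVP to ωB97M-V/def2-TZVP, the barrier of the cyanomethyl member moves by 0.0 kcal/mol, that of the methoxycarbonyl member by -0.5 kcal/mol; the gap, the methoxycarbonyl member's barrier less the cyanomethyl member's, goes from -1.7 kcal/mol to -2.2 kcal/mol: a move of 0.5 kcal/mol.

Among 210 counted pairs that 168 reactions of the class form, 0.5 kcal/mol is the median size of a barrier's move and 0.2 kcal/mol that of a gap's; eight of ten gaps move by 0.5 kcal/mol or less; of the 139 pairs whose gap is called at M06-2X/def2-TZVP, the order at ωB97M-V/def2-TZVP is the same in 128, the reverse in none and too close to call in 11; this pair is among those counted.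

For a further pair of this class, the gap at M06-2X/def2-TZVP stands for the gap at ωB97M-V/def2-TZVP, give or take 0.5 kcal/mol in eight cases of ten; against a gap's 0.2 kcal/mol, a barrier's own median move is 0.5 kcal/mol: twice as much or more; how true either level is lies outside these numbers.

The gap of this pair moves by 0.5 kcal/mol, which lies within the 0.5 kcal/mol that covers eight cases of ten; the pair's order holds: the methoxycarbonyl member has the lower barrier at M06-2X/def2-TZVP and at ωB97M-V/def2-TZVP.

How often such an estimate holds was counted on some computed cases of the class; for further cases it may hold less often.

Each member's transition state is the exo one; the endo paths are not compared here.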